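Which bonds change in the step `C[CH2:8][CH2:6][N:3](O)[CH:4]=O>>O[N:3]=[CH2:6].C[CH2:8][CH:4]=O`, and what does each reacting atom bear in the reactant and in the two products? C8-C4 forms, C6-C8 breaks, N3-C4 breaks, and C6-N3 rises to a double bond. This step is classed by the bonds that change in it: a carbon-carbon bond forms, a carbon-carbon bond breaks, a carbon-nitrogen bond breaks and a carbon-nitrogen single bond becomes a double bond; the other members are steps that start from one molecule, taken from two public data sets and computed anew, that share this pattern. In the steps of one class the same bonds change and the same ones share an atom; the members have at most 10 non-hydrogen atoms. The reactant `C[CH2:8][CH2:6][N:3](O)[CH:4]=O` is a formamide whose nitrogen N3 carries three groups: a hydroxyl group, the formyl carbon C4 and a propyl chain attached through C6. C4 bears one hydrogen and a doubly bonded oxygen. C6 is a methylene carbon joined to N3 and C8, and C8 is a methylene carbon joined to C6 and the terminal methyl group. The four reacting atoms make up the open chain C4, N3, C6, C8, in which C4 and C8 share no bond in the reactant. At the saddle point the reacting atoms form a ring of four atoms. The products are two separate molecules. Propanal `C[CH2:8][CH:4]=O` holds the new bond between C8 and C4, and C4 now bears an ethyl group through C8. Formaldehyde oxime `[CH2:6]=[N:3]O` holds the new double bond between C6 and N3, so C6 is now a terminal methylene carbon and N3 bears only C6 and the hydroxyl group. The two barriers are taken from the minimum at the reactant end of the path; one level serves throughout, B3LYP-D3(BJ)/def2-SVP, for geometries and harmonic frequencies too; free energies are for an ideal gas at 1 atm, 298.15 K; in this class one molecule passes through the saddle point. A free energy of activation holds more than the electronic barrier: the changes in zero-point energy and thermal enthalpy, and the entropy change times minus the temperature. -3.3 kcal/mol: that is the correction of this step, whose barrier is 98.4 kcal/mol in electronic energy and 95.1 kcal/mol in free energy. Among 151 steps of this class the correction runs from -4.1 kcal/mol to -1.5 kcal/mol in four cases of five, with -3.0 kcal/mol as its median; the step told here lies inside that range. The rule to carry over: electronic barrier less 3.0 kcal/mol gives the barrier in free energy, within 1.5 kcal/mol for at least four in five counted steps. What the median correction gives here, 95.4 kcal/mol, misses the computed 95.1 kcal/mol by 0.3 kcal/mol: inside the margin.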